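`FC(F)(F)c1ccc([C:6]#[CH:5])cc1.C[B:7](C)[Cl:9]`

The bonds C6-B7, C5-Cl9 and B7-Cl9 are the ones to be made and broken in `FC(F)(F)c1ccc([C:6]#[CH:5])cc1.C[B:7](C)[Cl:9]>>C[B:7](C)/[C:6](c1ccc(C(F)(F)F)cc1)=[CH:5]\[Cl:9]`. The step drawn here, read from left to right, is a haloboration of an alkyne, boron and the halogen adding to one side over four centres. The alkyne is `[CH:5]#[C:6]c1ccc(C(F)(F)F)cc1`, a benzene ring with two substituents para to each other: an ethynyl group and a trifluoromethyl group. The ethynyl group is terminal: its inner carbon C6 is bonded to the ring, and its outer carbon C5 bears a single hydrogen. The second molecule is chlorodimethylborane, `C[B:7](C)[Cl:9]`. Its boron atom B7 bears three substituents, two methyl groups and the chlorine atom Cl9. No atom of either molecule carries a formal charge. In the step, B7-Cl9 breaks and the chlorine parts from boron. C6-B7 forms and joins the boron to the carbon that carries the ring. C5-Cl9 forms and joins the chlorine to the terminal carbon. The triple bond C6-C5 of the alkyne becomes a double bond. The product, `C[B:7](C)/[C:6](=[CH:5]\[Cl:9])c1ccc(C(F)(F)F)cc1`, is a chlorinated alkene with a boron substituent: C6 bears the dimethylboryl group and the aryl ring, C5 bears the chlorine and the hydrogen, and as drawn B7 and Cl9 stand cis across the double bond. B3LYP-D3(BJ)/def2-SVP for energies, geometries and harmonic frequencies alike, ideal gases at 298.15 K and 1 atm each; in this class two molecules meet at the saddle point, and barriers count from the separated molecules. The Gibbs free energy of activation is the electronic barrier plus the changes in zero-point energy and thermal enthalpy, plus the entropy term, which is minus the temperature times the change in entropy. In electronic energy the barrier is 19.4 kcal/mol, in free energy 32.4 kcal/mol: this step's correction comes to +13.0 kcal/mol. At the saddle point the two partners travel and tumble as one body; the free motion that is lost shows in the entropy term, +12.6 kcal/mol by itself. Four in five of 59 counted steps of the class show a correction from +10.4 kcal/mol to +13.9 kcal/mol, median +12.3 kcal/mol; this step's correction lies inside that range. With only the electronic barrier of a further step in hand: add 12.3 kcal/mol, keep 1.9 kcal/mol as margin; at least four of five counted steps lay inside. 19.4 kcal/mol plus 12.3 kcal/mol makes 31.7 kcal/mol; computed: 32.4 kcal/mol; the gap, 0.7 kcal/mol, lies inside the margin.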